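Which bonds change in `C#[C:1][O:6]C(C)(C)C.[O:3]=[CH2:9]>>C#[C:1][O:3][CH2:9][O:6]C(C)(C)C`, and how far does its barrier depend on the kind of calculation?

In this step two carbon-oxygen bonds form, a carbon-oxygen bond breaks and a carbon-oxygen double bond becomes a single bond; the steps of its class, steps that start from two molecules, taken from a public data set and computed anew, all share this pattern of bonds between the same elements. Of a structure only the changing bonds, and which of them have an atom in common, decide on membership; 10 non-hydrogen atoms is the largest member's size.

Now the same step with its labels. C9-O6 and O3-C1 are the two new bonds, O6-C1 breaks, and C9-O3 drops to a single bond. One partner is `C#[C:1][O:6]C(C)(C)C`, an ether whose oxygen, O6, carries a tert-butyl group and an ethynyl group. C1 is the alkyne carbon joined to O6. It bears no hydrogen, and its triple bond runs to a terminal carbon with one hydrogen. The other partner is `[CH2:9]=[O:3]`, formaldehyde. In it O3 has a double bond to C9 and no other bond, and C9 bears two hydrogens. As drawn, the two oxygens of the step start out differently: O6 has two single bonds, O3 has one double bond. At the saddle point C1, O6, C9 and O3 form a ring of four atoms. In the product, `C#[C:1][O:3][CH2:9][O:6]C(C)(C)C`, C9 bears O3, O6 and its two hydrogens, O3 links C9 to C1, and the alkyne carbon C1 now bears O3 in place of O6.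

Geometries from B3LYP-D3(BJ)/def2-SVP; on them electronic energies in the gas phase, barriers from the separated molecules. Between B3LYP/def2-SVP and B3LYP-D3(BJ)/def2-SVP this step's barrier moves by -4.8 kcal/mol: from 57.5 kcal/mol to 52.7 kcal/mol. The class's own record, 102 steps computed alike: a median move of -4.5 kcal/mol, eight of ten from -6.0 kcal/mol to -3.7 kcal/mol: this step lies inside that span. For a next step of this class computed alike, add the class's median to its barrier at B3LYP/def2-SVP and allow 1.5 kcal/mol either way for the barrier at B3LYP-D3(BJ)/def2-SVP: it held in eight of ten or more of these steps. This step's own two misses: 4.8 kcal/mol with nothing added, 0.3 kcal/mol with the median added (53.0 kcal/mol against 52.7 kcal/mol); the second is within the allowance. The 102 steps counted include this step.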